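`[CH2:9]=[S+:8][O-:2].C[C:7](C)=[CH:1]C=O>>C[C:7]1(C)[O:2][S:8][CH2:9][C@@H:1]1C=O`

`[CH2:9]=[S+:8][O-:2].C[C:7](C)=[CH:1]c1ncco1>>C[C:7]1(C)[O:2][S:8][CH2:9][C@@H:1]1c1ncco1`

Each of the two reactions drawn here, read from left to right, is a 1,3-dipolar cycloaddition of a sulfine (a thiocarbonyl oxide) to an alkene.

The formyl member and the oxazol-2-yl member start from the same sulfine: a methylene carbon, C9, double-bonded to sulfur S8, which carries the positive charge and a single bond to O2, which carries the negative one. They also share the alkene core: C7 bears two methyl groups and is double-bonded to C1, which bears one hydrogen. In both reactions two bonds form, C9-C1 and O2-C7, and no bond is drawn as breaking. C9-S8 drops to a single bond, and C1-C7 drops to a single bond. The one change between the members is the group on C1, an atom that gains a new bond. In the formyl member it is an aldehyde group, bonded to C1 through its carbon. In the oxazol-2-yl member it is a five-membered ring of three carbons, one nitrogen and one oxygen, bonded to C1 through the carbon between nitrogen and oxygen. Each product is a five-membered ring of C7, O2, S8, C9 and C1, uncharged as drawn. C7 keeps its two methyl groups, and C1 keeps its hydrogen and its formyl or oxazol-2-yl group.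

Which barrier is the lower is said only for gaps over 1.0 kcal/mol; the two barriers have one kind of zero: the separated molecules; each structure is optimised at B3LYP-D3(BJ)/def2-SVP, and the harmonic frequencies are computed on it at the same level; the numbers compared are barriers at B3LYP-D3(BJ)/def2-SVP in the gas phase; a free energy here means 298.15 K and an ideal gas at 1 atm for every molecule; the free energy, unlike the electronic energy, counts that two separate molecules give up free motion to reach one saddle point.

For the formyl member the barrier in electronic energy is 6.4 kcal/mol, for the oxazol-2-yl member it is 8.6 kcal/mol; the gap is 2.2 kcal/mol, and the lower barrier is the formyl member's.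

In free energy, the formyl member has a barrier of 20.5 kcal/mol and the oxazol-2-yl member one of 22.6 kcal/mol; the formyl member's is the lower by 2.1 kcal/mol.

Going from electronic energy to free energy, the barrier of the formyl member moves by +14.1 kcal/mol, that of the oxazol-2-yl member by +14.0 kcal/mol; the oxazol-2-yl member's barrier less the formyl member's makes a gap of +2.2 kcal/mol before the change and of +2.1 kcal/mol after, a move of 0.1 kcal/mol.

For the 436 pairs counted in this class, which 356 reactions make up, barriers move by 14.8 kcal/mol in the median, gaps by 0.4 kcal/mol, each taken without its sign; in eight of ten pairs the gap moves by 0.8 kcal/mol at most; of the 297 pairs whose gap is called in electronic energy, the order is kept in free energy by 245, turned round by none and too close to call for 52; this pair is among those counted.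

When a further pair of the class is taken up, the gap in free energy is usually found within 0.8 kcal/mol of the gap in electronic energy; against a gap's 0.4 kcal/mol, a barrier's own median move is 14.8 kcal/mol: twice as much or more; what is counted is how the change of the kind of energy carries through a pair, not the error of the harmonic treatment.

Worked on this pair: a move of 0.1 kcal/mol, within the 0.8 kcal/mol that eight of ten keep; the order of the two holds, with the formyl member the lower in electronic energy as in free energy.

How often such an estimate holds was counted on some computed cases of the class; for further cases it may hold less often.

Oxidised sulfur needs a larger basis than def2-SVP. On the same geometries the more reliable ωB97M-V/def2-TZVP gives electronic barriers of 16.4 kcal/mol for the formyl member and 18.5 kcal/mol for the oxazol-2-yl member.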